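A: We start at the reactant end of the path, where every bond stands as drawn on the left of this reaction: `Fc1cc(F)cc(/[CH:7]=[O+:3]/[BH3-:9])c1>>Fc1cc(F)cc([CH2:7][O:3][BH2:9])c1`.

B: Read me the left side, atom by atom.

A: A benzene ring carries two fluorines, both meta to the ring carbon that bears C7. C7 has one hydrogen and a double bond to O3. O3 holds a formal plus charge and is joined to B9, which holds a formal minus charge and three hydrogens, H9 among them.

B: Now the right side.

A: The former H9 sits on C7, so C7 has two hydrogens, the ring and O3 as neighbours. O3 has two single bonds, one to C7 and one to B9. B9 has two hydrogens left beside O3, and both formal charges are gone. The ring is drawn alike on both sides.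

B: Then H9 changes partner, from B9 to C7. H9-C7 forms, B9-H9 breaks, and C7-O3 drops to a single bond. B9-O3 is drawn single on both sides.

A: The step drawn here, read from left to right, is a hydride shift from boron to carbon in the Lewis adduct of a borane and a carbonyl compound.

B: We have to follow that along the path, so give me the footing for energies and bonds.

A: For the path, energies are given in electronic energy at B3LYP-D3(BJ)/def2-SVP in the gas phase, unless something else is named, and a barrier is counted from the minimum at the reactant end of the path. For the bonds, by bond order is meant the Wiberg bond order in the IAO basis.

B: How do H9-C7 and B9-H9 stand at the start of the stretch in which they change?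

A: 1% into the stretch of the path in which the bonds change, the electronic energy at B3LYP-D3(BJ)/def2-SVP in the gas phase stands at 15.1 kcal/mol above the minimum at the reactant end of the path; H9-C7 is 2.18 Å long (bond order 0.04), B9-H9 is 1.23 Å long (0.91).

B: Where does the transition state lie?

A: The transition state comes at 15% of the stretch of the path in which the bonds change.

B: And how does it rate by bond order?

A: The two forming and breaking bonds have made 12% of their change in bond order at the transition state, on average: by that measure (under 40% early, over 60% late) it is early; where it lies on the way, in per cent of the stretch, is another measure.

B: How high is it?

A: The climb comes out as a barrier in electronic energy above the minimum at the reactant end of the path at B3LYP-D3(BJ)/def2-SVP in the gas phase that comes to 15.5 kcal/mol, next to a barrier in electronic energy above the minimum at the reactant end of the path at ωB97M-V/def2-TZVP//B3LYP-D3(BJ)/def2-SVP in the gas phase that comes to 13.4 kcal/mol.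

B: Which lengths and bond orders do H9-C7 and B9-H9 have on the other side of the transition state?

A: 75% into the stretch of the path in which the bonds change, the electronic energy at B3LYP-D3(BJ)/def2-SVP in the gas phase stands at 7.3 kcal/mol below the minimum at the reactant end of the path; H9-C7 is 1.14 Å long (bond order 0.78), B9-H9 is 1.75 Å long (0.11). The point at 75% of that stretch is not the path's end: its energy stands 26.4 kcal/mol above the minimum at the product end of the path. The calculation gives a reaction energy in electronic energy between the minima at the two ends of the path at B3LYP-D3(BJ)/def2-SVP in the gas phase that comes to -33.7 kcal/mol.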